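At the reactant end of the path, before any bond has started to change, each of the two molecules has its bonds as drawn. The reaction runs `O=c1o[cH:3][cH:4][cH:9][cH:8]1.CN(C)C(=O)[C:1]#[CH:2]>>CN(C)C(=O)[C:1]1=[CH:2][C@H:8]2C(=O)O[C@@H:3]1[CH:4]=[CH:9]2`.

As drawn, from left to right, this step is a Diels-Alder reaction of a 2-pyrone with an alkyne.

What is the ring molecule? `O=c1[cH:8][cH:9][cH:4][cH:3]o1` is a six-membered ring of five carbons and one oxygen. Four of the ring carbons carry one hydrogen each and bear the labels C3, C4, C9 and C8, in that order along the ring. The fifth ring carbon has no label: it is the carbonyl carbon of the ring ester, and it closes the ring between C8 and the ring oxygen.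

What is the open-chain molecule? `[CH:2]#[C:1]C(=O)N(C)C` is a terminal alkyne with a triple bond between C1 and C2. C2 carries one hydrogen, and C1 carries the dimethylamide group through its carbonyl carbon.

What sits on the reacting atoms? C3 bears a hydrogen and the ring oxygen. C8 bears a hydrogen and the ester carbonyl carbon. The two ends of the ring's run of four carbons are thus attached to the two different ends of the ester group. On the alkyne, C1 bears the dimethylamide group and C2 bears hydrogen.

Which bonds form? Two: C8-C2 and C3-C1. The carbon beside the ester carbonyl joins the hydrogen-bearing end of the alkyne, and the carbon beside the ring oxygen joins the amide-bearing end.

What happens to the bonds already there? No bond breaks outright. C2-C1 goes from a triple to a double bond. C8-C9 and C4-C3 each drop to a single bond, and C9-C4 rises to a double bond.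

What stands at the product end? `CN(C)C(=O)[C:1]1=[CH:2][C@@H:8]2[CH:9]=[CH:4][C@H:3]1OC2=O` has the six carbons C1, C2, C8, C9, C4 and C3 joined in a carbocycle, with double bonds at C2-C1 and C9-C4. The ester group now bridges C8 and C3, running from C8 through the carbonyl carbon and the oxygen to C3. The dimethylamide group stays on C1.

How far have C8-C2 and C3-C1 come at the saddle point between these two ends?

Counted from the complex of the two partners, the energies are electronic, at B3LYP-D3(BJ)/def2-SVP in the gas phase; how far a bond has come is measured by the share made of its change in Wiberg bond order from end to end of the path. 26.5 kcal/mol is the barrier, -26.3 kcal/mol the reaction energy. The saddle point in numbers: C8-C2 2.18 Å (bond order 0.36) and C3-C1 2.23 Å (bond order 0.31). At the saddle point the two forming bonds have come 34% of their way on the mean; its class, 157 steps computed alike, has a median of 33%, with eight of ten from 31% to 35%: this step lies at the upper edge of that span, within a point of its end. Halved at the median of their reaction energies, -31.9 kcal/mol, these steps show a median of 32% at the saddle points of the more downhill half and of 34% in the other half: in this class the bonds have come less far at the saddle points of the more downhill steps; this step is of the less downhill half. Taken class by class, 154 classes computed alike: the classes' saddle points lie at a median of 26% in the third with the most downhill median reaction energies (-108.0 kcal/mol to -35.0 kcal/mol), 39% in the middle third, 51% in the third at the uphill end (-10.0 kcal/mol to +38.3 kcal/mol); this step's class, at -31.9 kcal/mol, belongs to the middle third; for related steps textbooks know this direction, the more downhill the earlier the saddle point, as the Hammond postulate. A next step of this step's class has 2 points to allow for around the class's median: eight of ten or more of its steps keep within that; less far the more downhill that next step is.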